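Imagine you have only the drawing in front of you. That is what the forecaster had: the structures, the list of bonds that change and what was asked, with no calculated number at all. You are looking at this step: `Clc1cc(c(cc1N([C:3](=[O:6])[O:1][C:8]([CH3:4])(C)C)C=C1C(CC(C)(C)CC1=O)=O)Cl)Cl>>C1(=O)C(=CN(c2cc(c(cc2Cl)Cl)Cl)[C:3]([OH:6])=[O:1])C(=O)CC(C1)(C)C.C[C:8](C)=[CH2:4]`

In kind, the step is a loss of isobutene from a tert-butyl carbamate.

What can you read off the drawing? C3 is the carbamate carbon, double-bonded to O6 and single-bonded to O1. O1 is bonded to C8, a tertiary carbon with three methyl groups, and C4 is one of those methyls. The carbamate nitrogen also bears a trichlorophenyl ring and a carbon double-bonded into a six-membered ring with two ketone groups.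

Which bonds change? O1-C8 and C4-H4 break, and O6-H4 forms. C3-O6 becomes single, while C3-O1 and C8-C4 each rise to a double bond.

What would you make of that with no computer at hand? The forecaster pictured a cyclic transition state in which O6 reaches around for a methyl hydrogen. It reasoned that C8 would take on tert-butyl cation character and that the carbamate part would become carboxylate-like. The forecaster thought the nitrogen a poor donor, its lone pair drawn toward the dione system and the trichlorophenyl ring. It reasoned that this would make the carbamate a better leaving group and O6 somewhat less basic. The forecaster judged that the charge-separating character should outweigh that loss of basicity. It expected a barrier a little beneath that of an ordinary tert-butyl carbamate in the gas phase.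

And where should the hydrogen sit? The forecaster expected it roughly in mid-flight. It reasoned that the developing cation would acidify the methyl carbon and that O6 would be a strongly charged acceptor. It expected H4 to lie slightly nearer C4 than O6.

Now to the calculation. OrbMol v2 (a neural network potential) produced structures and energies. The potential was trained to match ωB97M-V/def2-TZVPD. Every electronic energy holds a correction from a small network taught on like steps at the potential's target DFT level. Gas-phase free energy (298 K and 1 atm, Grimme's treatment of low modes) is meant, measured from the minimum on the reactant side.

How high is the step? The climb comes out as an activation barrier of 32.8 kcal/mol. The blind forecast of 32.0 kcal/mol for the barrier lies 0.8 kcal/mol under the calculated value. The balance of the step is an 8.6 kcal/mol reaction energy between the minima at either end, with the products still together as one complex. A single starting conformer underlies the barrier.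

What happens to the carbon-oxygen bond at C8? The optimised structures give O1-C8 of length 1.48 Å at the path's start and O1-C8 at 2.32 Å at the transition state. Wiberg bond orders were computed with GFN2-xTB. For that same bond you read a bond order of 0.12 for O1-C8 in the transition state. Around C3 you find a bond order of 1.41 for C3-O6 and a bond order of 1.53 for C3-O1. The isobutene carbons carry a bond order of 1.37 for C8-C4.

Now look at H4. Its two partners show a bond order of 0.57 for C4-H4 and a bond order of 0.24 for O6-H4. On the carbon side, the calculation yields a C4-H4 length of 1.09 Å in the path's first minimum and C4-H4 at 1.23 Å at the saddle. The guess of 1.30 Å for C4-H4 is 0.07 Å longer than the calculated value. On the oxygen side, you have an O6-H4 length of 0.98 Å at the path's product end and O6-H4 at 1.46 Å at the transition state. The forecast of 1.36 Å for O6-H4 is 0.10 Å shorter than the calculated value. The correction enters the electronic energy only, and the thermal terms are the potential's own.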